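Does the bromine leave nitrogen before the ring carbon reaches it, or do both events belong to one saddle point? The step as drawn is `Clc1ccc([C:2]2([C:5](=[O:3])[N-:7][Br:6])CCC2)cc1>>Clc1ccc([C:2]2([N:7]=[C:5]=[O:3])CCC2)cc1.[Br-:6]`. As drawn, from left to right, this step is a Hofmann rearrangement of an N-haloamide anion to an isocyanate and a halide ion.

Start with what the drawing settles. The anion holds a cyclobutane ring of four carbons. One of those ring carbons, C2, bears a para-chlorophenyl group and the carbonyl carbon C5. On C5 sit the oxygen O3 and the nitrogen N7, and N7 carries the negative formal charge and the bromine Br6. The drawing demands these changes: C2-N7 forms, C2-C5 breaks and N7-Br6 breaks. In the product, C5-N7 rises to a double bond, while C2 keeps its ring and its aryl group. The bromine ends as a free ion.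

The drawing leaves the rest open. How far apart are these atoms at the saddle point? Which of the three bonds has travelled furthest there? Where has the negative charge gone? And what does the passage cost?

Lengths come first. The optimised transition state has lengths of 2.22 Å for C2-N7 and 1.82 Å for C2-C5 and 2.51 Å for N7-Br6 at the transition state. Those distances are read against C2-C5 at 1.57 Å and N7-Br6 at 1.96 Å at the reactant end of the path, and C2-N7 at 1.45 Å at the product end of the path. Lengths alone leave the progress of each bond open, and progress needs a common measure. Here, by bond order is meant the Wiberg bond order in the IAO basis, by charge the IAO charge, at B3LYP-D3(BJ)/ma-def2-SVP (with p functions on hydrogen).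

N7-Br6 has covered 62% of the way to its product bond order at the transition state, and C2-C5 has covered 43% of the way to its product bond order. C2-N7 has covered 20% of the way to its product bond order. Back to the opening question: along the path C2-N7 lags behind N7-Br6, and the path has a single stage. On average the three forming and breaking bonds stand at 42% of their change in bond order at the transition state, and the saddle point is central. The link between C5 and N7 shows a C5-N7 bond order of 1.79 at the transition state.

Which atoms hold the negative charge on the way to this point? Br6 carries a charge of -0.11 e on Br6 at the reactant end of the path and then a charge of -0.66 e on Br6 at the transition state. N7 has a charge of -0.57 e on N7 at the reactant end of the path and then a charge of -0.38 e on N7 at the transition state.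

Only now does energy enter. For the cost, what follows is electronic energy at ωB97M-V/def2-TZVP on geometries from B3LYP-D3(BJ)/ma-def2-SVP (with p functions on hydrogen) in a conductor-like polarizable continuum model of water, with each barrier counted from the reactant at its lowest located minimum, wherever nothing else is named; the geometries were optimised in that medium too. How much does the height of the barrier depend on the method? Level after level on the same structures (the saddle point and the minima on both sides, from B3LYP-D3(BJ)/ma-def2-SVP (with p functions on hydrogen)), the barrier in electronic energy above the reactant at its lowest located minimum in a conductor-like polarizable continuum model of water reads 13.6 kcal/mol at B3LYP-D3(BJ)/ma-def2-SVP (with p functions on hydrogen), 12.3 kcal/mol at B3LYP-D3(BJ)/def2-TZVP, 18.3 kcal/mol at M06-2X/def2-TZVP, 16.2 kcal/mol at PBE0-D3(BJ)/def2-TZVP and 19.1 kcal/mol at ωB97M-V/def2-TZVP.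

And where does the step end? The step closes with a -38.0 kcal/mol reaction energy in electronic energy between the separate, relaxed molecules of the two sides at ωB97M-V/def2-TZVP//B3LYP-D3(BJ)/ma-def2-SVP (with p functions on hydrogen) in a conductor-like polarizable continuum model of water.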